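`C[C:2](=O)[NH:4][C:9](=O)[NH2:1]`

Which bonds have to be made and which broken among C2, N1, N4 and C9 in `C[C:2](=O)[NH:4][C:9](=O)[NH2:1]>>C[C:2](=O)[NH2:1].O=[C:9]=[NH:4]`?

In this step, as in every member of its class, a carbon-nitrogen bond forms, two carbon-nitrogen bonds break and a carbon-nitrogen single bond becomes a double bond; the members are steps that start from one molecule, all from a public data set and recomputed here. The sorting looks at the changing bonds and at which of them share an atom, at nothing beyond in the molecule; the members hold up to 10 non-hydrogen atoms.

What is the starting molecule? It is acetylurea, an open chain in which two carbonyl carbons flank one nitrogen. C2 is the acetyl carbon: it bears a methyl group and a doubly bonded oxygen, and its third neighbour is N4. N4 bears one hydrogen and links C2 to C9. C9 is the urea carbon: it bears a doubly bonded oxygen and, beside N4, the terminal nitrogen N1. N1 bears two hydrogens.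

Which bond is made? C2-N1 forms: the terminal nitrogen, drawn on C9, ends on the acetyl carbon at the other side of N4.

Which bonds are lost? N4-C2 breaks and C9-N1 breaks, which leaves C9 as the one heavy neighbour of N4. N4-C9 rises to a double bond.

How do these atoms stand at the saddle point? There the reacting atoms C2, N1, C9 and N4 form a ring of four atoms.

What comes out? Two molecules: acetamide, with N1 and its two hydrogens now on C2, and isocyanic acid, in which C9 bears two double bonds, one to N4 and one to its oxygen.

B3LYP-D3(BJ)/def2-SVP for energies, geometries and harmonic frequencies alike, an ideal gas at 298.15 K and 1 atm; in this class one molecule passes through the saddle point, and barriers count from the minimum at the reactant end of the path. A Gibbs free energy of activation adds to the electronic barrier the changes in zero-point energy, thermal enthalpy and, times minus the temperature, entropy. In electronic energy the barrier is 48.7 kcal/mol, in free energy 47.7 kcal/mol: this step's correction comes to -1.0 kcal/mol. In the 156 steps counted for this class the median correction is -1.9 kcal/mol, four in five from -3.6 kcal/mol to -0.6 kcal/mol; this step's correction lies inside that range. Taking 1.9 kcal/mol off the electronic barrier of each of these steps gave the one in free energy to within 1.7 kcal/mol in at least four cases in five: the margin to keep. 48.7 kcal/mol less 1.9 kcal/mol leaves 46.8 kcal/mol; computed: 47.7 kcal/mol; the gap, 0.9 kcal/mol, lies inside the margin.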